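`FC(F)[C:5](=[CH2:9])[N-:3][N+:4]#[C:8]c1ccccc1>>FC(F)[C:5]1=[N:3][N:4]=[C:8](c2ccccc2)[CH2:9]1`

`Clc1ccc([C:5](=[CH2:9])[N-:3][N+:4]#[C:8]c2ccccc2)cc1>>Clc1ccc([C:5]2=[N:3][N:4]=[C:8](c3ccccc3)[CH2:9]2)cc1`

Read from left to right, both reactions drawn here are of one class: each is a 1,5-electrocyclisation of an N-vinyl nitrile imine.

One group separates the two drawings: the difluoromethyl member has a difluoromethyl group on C5, and the 4-chlorophenyl member has a 4-chlorophenyl group on the same carbon. Everything else in the two starting molecules is identical. Reading along the open chain of either one, a phenyl ring sits on C8, and C8 is triple-bonded to N4. N4 carries the formal plus charge and is bonded to N3, which carries the formal minus charge. N3 is bonded to C5, and C5 is double-bonded to C9, a methylene end.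

The bond work is the same in both reactions. The two ends of the chain meet: C8-C9 forms and closes the ring. As drawn, no bond breaks. C5-C9 drops to a single bond, N3-C5 rises to a double bond, and C8-N4 goes from a triple to a double bond.

The changed group stands on a reacting atom. C5 takes on no new neighbour, but both of its bonds within the chain change order, and it is bonded directly to C9, one end of the new bond.

Each product is a neutral five-membered ring of C5, N3, N4, C8 and C9. The two nitrogens are adjacent, C9 is the ring methylene, the phenyl ring is on C8, and the member's own group is on C5.

The zero of both barriers is the reactant at its lowest located minimum; no structure is optimised anew for the other kind of energy: geometries and harmonic frequencies are those of B3LYP-D3(BJ)/def2-SVP; the barriers are given at B3LYP-D3(BJ)/def2-SVP, in the gas phase, all of them; gaps of 1.0 kcal/mol or less are left uncalled; 298.15 K and 1 atm, ideal gas, are the conditions of the free energies.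

The difluoromethyl member's barrier stands at 18.2 kcal/mol and the 4-chlorophenyl member's at 16.0 kcal/mol in electronic energy: the 4-chlorophenyl member has the lower barrier, by 2.2 kcal/mol.

The barriers in free energy are 18.8 kcal/mol for the difluoromethyl member and 17.1 kcal/mol for the 4-chlorophenyl member; the 4-chlorophenyl member's is the lower by 1.7 kcal/mol.

The difluoromethyl member's barrier moves by +0.6 kcal/mol from electronic energy to free energy, the 4-chlorophenyl member's by +1.1 kcal/mol; the 4-chlorophenyl member's barrier less the difluoromethyl member's makes a gap of -2.2 kcal/mol before the change and of -1.7 kcal/mol after, a move of 0.5 kcal/mol.

Among 86 counted pairs that 59 reactions of the class form, barriers move by 0.7 kcal/mol in the median, gaps by 0.4 kcal/mol, each taken without its sign; in eight of ten pairs the gap moves by 0.6 kcal/mol at most; counted over the 41 pairs whose gap is called in electronic energy: the same order in free energy in 30, the other order in none, too close to call in 11; this pair is among those counted.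

With a further pair of the class in view, carry the gap over from electronic energy to free energy unchanged and allow 0.6 kcal/mol, which covers eight cases of ten; a barrier by itself moves by 0.7 kcal/mol in the median, more than a gap (0.4 kcal/mol) but less than twice as far; these numbers are on the change of the kind of energy alone, not on how true the harmonic treatment is.

Here the gap moves by 0.5 kcal/mol, which is within the allowance of 0.6 kcal/mol; the 4-chlorophenyl member has the lower barrier in electronic energy and in free energy alike: the order holds.

How often such an estimate holds was counted on some computed cases of the class; for further cases it may hold less often.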